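Two alkynes meet the same molecule, `O=C(C(F)(F)F)/[CH:2]=[S+:4]/[O-:9]`. In it, C2 carries a carbonyl group bearing a trifluoromethyl group and stands doubly bonded to S4, and S4 carries O9, drawn with a negative formal charge against the positive charge on S4. The tert-butyl member runs as `O=C(C(F)(F)F)/[CH:2]=[S+:4]/[O-:9].CC(C)(C)[C:1]#[CH:6]>>CC(C)(C)[C:1]1=[CH:6][O:9][S:4][C@H:2]1C(=O)C(F)(F)F`. Its alkyne has a tert-butyl group on C1 and a hydrogen on C6. The other member has the alkyne `COC(=O)C[C:1]#[CH:6]`, with a (methoxycarbonyl)methyl group on C1 and again a hydrogen on C6. The drawing calls for two new bonds, C2-C1 and O9-C6, and the product holds a ring of five atoms: C1, C6, O9, S4 and C2. The one change sits directly on a reacting atom: C1 is one end of the new bond C2-C1, and its neighbour C6 is one end of the new bond O9-C6.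

What does the exchange at C1 do to the barrier, and what does it do to each new bond at the transition state? For the energies, unless something else is named, an energy here is an electronic energy at ωB97M-V/def2-TZVP on geometries from B3LYP-D3(BJ)/def2-SVP in the gas phase and a barrier is counted from the separated molecules. Across the pair, from the (methoxycarbonyl)methyl member to the tert-butyl member the barrier in electronic energy above the separated molecules at ωB97M-V/def2-TZVP//B3LYP-D3(BJ)/def2-SVP in the gas phase goes up by 4.5 kcal/mol, from 20.4 kcal/mol to 24.9 kcal/mol.

The group stands on C1. The bond to ask about next is C2-C1, which has C1 at one end. How long is it in each saddle point? C2-C1 at the transition state of the (methoxycarbonyl)methyl member, 2.29 Å, is shorter than that bond at the transition state of the tert-butyl member, 2.41 Å.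

For what comes next, the bond orders are of Wiberg's kind, in the IAO basis, at B3LYP-D3(BJ)/def2-SVP. How does O9-C6 stand in the two members, and how far has each new bond come? The two members are about the same in the O9-C6 distance, the share of its change in bond order that C2-C1 has made and the share of its change in bond order that O9-C6 has made, all at the transition state. Inside the (methoxycarbonyl)methyl member the two new bonds can be set against each other: at the transition state of the (methoxycarbonyl)methyl member, O9-C6 and C2-C1 are about equally far along. Placed on the path from reactants to product, the transition state is early in both members.

Where does the step end for each member? The reaction energy in electronic energy between the separate, relaxed molecules of the two sides at ωB97M-V/def2-TZVP//B3LYP-D3(BJ)/def2-SVP in the gas phase for the (methoxycarbonyl)methyl member, -55.2 kcal/mol, is lower than that for the tert-butyl member, -51.9 kcal/mol. A second set of energies stands beside these: the barrier in electronic energy above the separated molecules at B3LYP-D3(BJ)/def2-SVP in the gas phase for the tert-butyl member, 12.1 kcal/mol, is higher than that for the (methoxycarbonyl)methyl member, 7.4 kcal/mol.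

Does the barrier go along with the C2-C1 distance at the transition state in this pair?

In this pair the lower barrier in electronic energy above the separated molecules at ωB97M-V/def2-TZVP//B3LYP-D3(BJ)/def2-SVP in the gas phase goes with the shorter C2-C1 distance at the transition state.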